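In `COC(C[CH2:6][N+:7]#[C-:4])OC>>COC(C[CH2:6][C:4]#[N:7])OC`, which bonds have to be made and broken, what sits at the reacting atoms, and what does this step say about a further step of its class?

The step drawn here, read from left to right, is a rearrangement of an isocyanide to a nitrile.

C6-C4 forms and C6-N7 breaks, and C6 passes from N7 to C4. The reactant is an open chain of three carbons: C6 is a methylene at one end, joined to a second methylene, and the carbon at the other end bears two methoxy groups and one hydrogen. Beyond C6 stands N7, with a formal positive charge, triple-bonded to C4, with a formal negative charge. The product is a nitrile with a chain of four carbons, of which C4 is the new end carbon, bonded to C6. N7 now stands at the end of the molecule, triple-bonded to C4, and neither atom carries a formal charge.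

Both levels are run on one set of geometries, from B3LYP-D3(BJ)/def2-SVP; electronic energies in the gas phase are used throughout; each reaction energy is taken between the reactant and the product, each at its lowest located minimum. From B3LYP-D3(BJ)/def2-SVP to ωB97M-V/def2-TZVP this step's reaction energy goes from -20.0 kcal/mol to -20.5 kcal/mol; that is a shift of -0.5 kcal/mol. Among the 192 steps counted for this class, shifts run from -0.6 kcal/mol to -0.3 kcal/mol in eight cases of ten, with a median of -0.5 kcal/mol; this step, one of those counted, lies inside that span. As to a further step of the class, take 0.5 kcal/mol off the value at B3LYP-D3(BJ)/def2-SVP, and the result estimates its reaction energy at ωB97M-V/def2-TZVP, allowing 0.2 kcal/mol, that span's farthest reach from its median; that margin is on the change of level alone. Worked on this step, -20.0 kcal/mol less 0.5 kcal/mol makes -20.5 kcal/mol: the value at ωB97M-V/def2-TZVP, to the tenth.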